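Question: what changes between the two sides of this step, and how does the step stand within its class?

Each reacting atom carries its groups as drawn in the reaction `[BH3-:5][NH3+:7].FC(F)(F)/[N:1]=[CH:6]/c1ccccc1>>[BH2:5][NH2:7].FC(F)(F)[NH:1][CH2:6]c1ccccc1`. As drawn, from left to right, this step is a transfer of two hydrogens from an amine borane to an imine.

In the amine borane, B5 and N7 are bonded to each other. B5 carries three hydrogens, H5 among them, and a formal negative charge; N7 carries three hydrogens, H7 among them, and a formal positive charge. In the imine, N1 bears a trifluoromethyl group and no hydrogen, while C6 bears a phenyl ring and one hydrogen, and a double bond joins C6 to N1. On the product side stand two neutral molecules. One is aminoborane, in which B5 and N7 each carry two hydrogens and neither atom has a formal charge. The other is an amine: N1 carries one hydrogen beside its trifluoromethyl group, and C6, now a methylene carbon, carries two hydrogens beside the phenyl ring. New on the product side are H7-N1 and H5-C6. Gone are H7-N7 and B5-H5. C6-N1 drops to a single bond.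

Reaction energies are differences between the separate, relaxed molecules of the two sides; electronic energies in the gas phase are used throughout; one set of geometries, optimised at B3LYP-D3(BJ)/def2-SVP, serves both levels. At B3LYP-D3(BJ)/def2-SVP this step's reaction energy is -27.8 kcal/mol; at B3LYP-D3(BJ)/def2-TZVP it is -27.0 kcal/mol; that is a shift of +0.8 kcal/mol. In this class, with 127 steps counted, the median shift is +1.1 kcal/mol and eight of ten fall between +0.5 kcal/mol and +1.8 kcal/mol; among those counted, this step lies inside that span. On a further step of the class, add 1.1 kcal/mol to the value at B3LYP-D3(BJ)/def2-SVP, and the result estimates its reaction energy at B3LYP-D3(BJ)/def2-TZVP, with a margin of 0.7 kcal/mol, as far as that span reaches from the median; the margin tells how well the one level can stand in for the other in this class, not how accurate either is. Worked on this step, -27.8 kcal/mol plus 1.1 kcal/mol makes -26.7 kcal/mol, against -27.0 kcal/mol at B3LYP-D3(BJ)/def2-TZVP, 0.3 kcal/mol away, inside the margin.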